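`COc1ccccc1[S@@+:2]([CH2-:4])[CH2:7][CH3:5]>>COc1ccccc1[S:2][CH3:4].[CH2:7]=[CH2:5]`

`F[C:8](F)(F)[S@+:2]([CH2-:4])[CH2:7][CH3:5]>>F[C:8](F)(F)[S:2][CH3:4].[CH2:7]=[CH2:5]`

As drawn, from left to right, either reaction is an alpha',beta elimination of a free sulfonium ylide over five centres, the ylide carbon taking the beta hydrogen, giving an alkene and a sulfide.

Both reactions start from a sulfonium ylide with the same set of reacting atoms. The positively charged sulfur S2 carries the methylene carbon C4, which bears the formal negative charge, and an ethyl group bound through C7, whose terminal carbon C5 holds the hydrogen H5. In both, the H5-C4 bond forms, while the H5-C5 and C7-S2 bonds break. The C5-C7 bond rises to a double bond, and the formal charges on S2 and C4 disappear. The one group that differs is the third substituent, which sits directly on S2, one end of the breaking C7-S2 bond. In the 2-methoxyphenyl member it is a benzene ring joined to S2 through a ring carbon, with a methoxy group on the neighbouring ring carbon. In the trifluoromethyl member it is the carbon C8, joined to S2 and carrying three fluorine atoms. Each reaction gives ethene, from C5 and C7, and a neutral sulfide in which S2 keeps C4, now a methyl carbon, and the varied group: 2-methoxyphenyl methyl sulfide from the 2-methoxyphenyl member, methyl trifluoromethyl sulfide from the trifluoromethyl member.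

A barrier means, for both members, the height above the reactant at its lowest located minimum; at 1.0 kcal/mol or less a gap counts as too close to call; the numbers compared are electronic energies in the gas phase; no structure is optimised anew for either level: the geometries are those of B3LYP-D3(BJ)/def2-SVP. For the 2-methoxyphenyl member the barrier at B3LYP/def2-SVP is 12.3 kcal/mol, for the trifluoromethyl member it is 13.9 kcal/mol; the gap is 1.6 kcal/mol, and the lower barrier is the 2-methoxyphenyl member's. The barriers at B3LYP-D3(BJ)/def2-SVP are 12.5 kcal/mol for the 2-methoxyphenyl member and 13.3 kcal/mol for the trifluoromethyl member, a gap of 0.8 kcal/mol: too close to call. Between B3LYP/def2-SVP and B3LYP-D3(BJ)/def2-SVP the two barriers move by +0.2 kcal/mol (the 2-methoxyphenyl member) and -0.6 kcal/mol (the trifluoromethyl member); taken as the trifluoromethyl member's barrier less the 2-methoxyphenyl member's, the gap is +1.6 kcal/mol at B3LYP/def2-SVP and +0.8 kcal/mol at B3LYP-D3(BJ)/def2-SVP, a move of 0.8 kcal/mol. For the 51 pairs counted in this class, which 49 reactions make up, the same change of level moves a barrier by 0.2 kcal/mol in the median and a pair's gap by 0.4 kcal/mol, sizes without sign; eight of ten gaps move by 0.8 kcal/mol or less; where the gap is called at B3LYP/def2-SVP, in 26 pairs, the order holds at B3LYP-D3(BJ)/def2-SVP in 14, turns in none and is too close to call in 12; this pair is among those counted. If a further pair of this class is in question, carry the gap over from B3LYP/def2-SVP to B3LYP-D3(BJ)/def2-SVP unchanged and allow 0.8 kcal/mol, which covers eight cases of ten; a barrier by itself moves by 0.2 kcal/mol in the median, no further than a gap (0.4 kcal/mol); these numbers leave aside how near either level comes to the truth. Here the gap moves by 0.8 kcal/mol, which is within the allowance of 0.8 kcal/mol; and the order that is called at B3LYP/def2-SVP cannot be called at B3LYP-D3(BJ)/def2-SVP.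

How often such an estimate holds was counted on some computed cases of the class; for further cases it may hold less often.

The barriers are better taken from ωB97M-V/def2-TZVP, which on the same geometries gives 21.5 kcal/mol for the 2-methoxyphenyl member and 21.9 kcal/mol for the trifluoromethyl member.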